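The ring to watch at the saddle point has six atoms, and the drawn reaction shows where they come from: `CC(=O)/[CH:5]=[CH:2]/[CH:4]=[CH2:6].FC(F)C[CH:7]=[O:1]>>CC(=O)[C@H:5]1[CH:2]=[CH:4][CH2:6][O:1][C@@H:7]1CC(F)F`. Four of them, C5, C2, C4 and C6, are the carbon chain of the first molecule; C5 carries the acetyl group and C6 is the methylene end. The other two, C7 and O1, are the aldehyde group of the second molecule, and C7 carries the difluoroethyl side chain. The step drawn here, read from left to right, is a hetero-Diels-Alder reaction of a diene with a heterodienophile.

Two bonds form: C5-C7 and C6-O1. The product has a six-membered ring with one oxygen in it. Around that ring, C5-C2 drops to a single bond, C4-C6 drops to a single bond, C7-O1 drops to a single bond, and C2-C4 rises to a double bond. The acetyl group stays on C5 and the side chain stays on C7, and these two carbons are now neighbours in the ring. The transition state for this step is exo, with the acetyl carbonyl group s-trans to the reacting C5-C2 double bond.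

The saddle point and the minima on both sides were optimised at B3LYP-D3(BJ)/def2-SVP in the gas phase, and every other level here is a single point on those geometries. The level is B3LYP-D3(BJ)/def2-SVP in the gas phase, the energies are given in electronic energy and a barrier is counted from the separated molecules, unless something else is named. Before I plan around a barrier, I want to see what it depends on. How high is it at the level of the geometry? What does each other level give for this same saddle point? And how far does each number stand from the first one?

My reference number is a barrier of 16.7 kcal/mol at B3LYP-D3(BJ)/def2-SVP in the gas phase, in electronic energy, above the separated molecules. One single point leaves the dispersion term off, and it returns a barrier of 26.7 kcal/mol at B3LYP/def2-SVP//B3LYP-D3(BJ)/def2-SVP in the gas phase, in electronic energy, above the separated molecules. A second keeps that term and swaps the basis set, and it comes out with a barrier of 16.2 kcal/mol at B3LYP-D3(BJ)/6-31G(d)//B3LYP-D3(BJ)/def2-SVP in the gas phase, in electronic energy, above the separated molecules. The last two single points bring in other functionals and another basis set. The first of them gives a barrier of 24.1 kcal/mol at ωB97M-V/def2-TZVP//B3LYP-D3(BJ)/def2-SVP in the gas phase, in electronic energy, above the separated molecules. The second gives a barrier of 25.9 kcal/mol at ωB97X-D/def2-TZVP//B3LYP-D3(BJ)/def2-SVP in the gas phase, in electronic energy, above the separated molecules.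

Then the other end of the path: the closed ring against the two starting molecules. My reference number here is a reaction energy of -24.9 kcal/mol at B3LYP-D3(BJ)/def2-SVP in the gas phase, in electronic energy, between the separate, relaxed molecules of the two sides. Leaving off the dispersion term returns a reaction energy of -16.5 kcal/mol at B3LYP/def2-SVP//B3LYP-D3(BJ)/def2-SVP in the gas phase, in electronic energy, between the separate, relaxed molecules of the two sides. The swapped basis set comes out with a reaction energy of -24.2 kcal/mol at B3LYP-D3(BJ)/6-31G(d)//B3LYP-D3(BJ)/def2-SVP in the gas phase, in electronic energy, between the separate, relaxed molecules of the two sides. One of the other functionals gives a reaction energy of -26.4 kcal/mol at ωB97M-V/def2-TZVP//B3LYP-D3(BJ)/def2-SVP in the gas phase, in electronic energy, between the separate, relaxed molecules of the two sides. The remaining one gives a reaction energy of -24.0 kcal/mol at ωB97X-D/def2-TZVP//B3LYP-D3(BJ)/def2-SVP in the gas phase, in electronic energy, between the separate, relaxed molecules of the two sides.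

Back to the barrier, and to the distance between each level and my reference number. As for the dispersion term, at B3LYP-D3(BJ)/def2-SVP, in electronic energy, the D3(BJ) dispersion term lowers the barrier, counted from the separated molecules, by 10.0 kcal/mol. For the swapped basis set, from B3LYP-D3(BJ)/def2-SVP to B3LYP-D3(BJ)/6-31G(d)//B3LYP-D3(BJ)/def2-SVP the barrier, counted from the separated molecules, moves by 0.5 kcal/mol: the two values count as about the same; both barriers are in electronic energy in the gas phase. Turning to the other functionals, from B3LYP-D3(BJ)/def2-SVP to ωB97M-V/def2-TZVP//B3LYP-D3(BJ)/def2-SVP the barrier, counted from the separated molecules, rises by 7.4 kcal/mol; both barriers are in electronic energy in the gas phase. And for the last of them, from B3LYP-D3(BJ)/def2-SVP to ωB97X-D/def2-TZVP//B3LYP-D3(BJ)/def2-SVP the barrier, counted from the separated molecules, rises by 9.2 kcal/mol; both barriers are in electronic energy in the gas phase.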